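In `C[Si](C)(C)C/[CH:1]=[CH:3]\[CH2:2][N:4]=[N+:9]=[N-:7]>>C[Si](C)(C)C[C@@H:1]([CH:3]=[CH2:2])[N:7]=[N+:9]=[N-:4]`, the bond that has to be made is N7-C1 and the bond that has to be broken is N4-C2. The step drawn here, read from left to right, is a [3,3]-sigmatropic shift of an allylic azide (Winstein rearrangement).

What stands on the left? An open-chain azide, its three nitrogens in the row N4, N9, N7. N4 is attached to the methylene carbon C2, and the terminal N7 is drawn with the formal negative charge. C2 is joined to C3, and C3 to C1 by a double bond drawn cis.

What stands on the right? An isomer of the same formula, again an azide, its nitrogens now in the row N7, N9, N4. The formal negative charge is drawn on the terminal N4.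

What happens between the carbons? C3-C1 drops to a single bond and C2-C3 rises to a double bond. C2 and C3 are the two carbons of a terminal vinyl group on the right.

What sits at the reacting atoms? The trimethylsilylmethyl group sits on C1, the carbon that takes up N7. C2, the carbon that gives up N4, bears no substituent beyond its hydrogens. C1 is a stereocentre on the right, drawn with one configuration, and the left side has no stereocentre.

Energies, geometries and harmonic frequencies alike come from B3LYP-D3(BJ)/def2-SVP, gas phase; the class is one in which one molecule becomes another; both reaction energies are differences between the reactant and the product, each at its lowest located minimum, product side less reactant side. A correction of -0.5 kcal/mol leads from this step's reaction energy of 1.8 kcal/mol in electronic energy to 1.3 kcal/mol with zero-point energy. Zero-point energy is what vibrations hold even at absolute zero; no molecule is gained or lost here, so the correction reflects stiffer or softer vibrations, not more or fewer of them. Whatever the class, over 14,077 computed steps in which one molecule becomes another, the largest with 26 non-hydrogen atoms, the median correction is 0.0 kcal/mol, four in five from -0.9 kcal/mol to +1.8 kcal/mol; where no class is known, nothing is added to the electronic reaction energy; keep a margin of 1.8 kcal/mol. Narrowed to this class (108 counted steps) the median correction is -0.5 kcal/mol and four in five fall between -0.9 kcal/mol and -0.3 kcal/mol; the step told here stands inside that range. Knowing the class sharpens the estimate: take 0.5 kcal/mol off the electronic reaction energy of a further step to reach the one with zero-point energy, margin 0.4 kcal/mol, as far as that range reaches from the median; it is the correction's spread that the margin measures: how accurate the reaction energy is at this level is another matter. Here the rule by the count of molecules leaves 1.8 kcal/mol as it stands, and the calculation gives 1.3 kcal/mol: a gap of 0.5 kcal/mol, inside that rule's margin of 1.8 kcal/mol. The class's rule on this step: 1.8 kcal/mol less 0.5 kcal/mol gives 1.3 kcal/mol, which is the computed value to the tenth; on this step the class's rule is the closer of the two.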